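We begin at the reactant end of the path, with an open chain of four carbons on the board: `C[C:5](C)=[C:4](C)[CH:7]=[C:2](N)N`. Let us walk along that chain atom by atom. C2 carries two amino groups and is doubly bonded to C7. C7 carries one hydrogen and is singly bonded to C4. C4 carries one methyl group and is doubly bonded to C5, and C5 carries two methyl groups. So we have a diene, with its two double bonds joined through C4-C7 and with C2 and C5 as the two ends of the chain.

Now the reaction as drawn: `C[C:4]([CH:7]=[C:2](N)N)=[C:5](C)C>>C[C:4]1=[CH:7][C:2](N)(N)[C:5]1(C)C`. On the right the same carbons stand in a ring of four atoms, and C2 and C5 are bonded to each other. C2 keeps its two amino groups, C5 keeps its two methyl groups, and C4 keeps its one methyl group. Comparing left and right, no atom leaves and no atom arrives.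

Four bonds have to change. The one new bond is C2-C5, which forms. C2-C7 drops to a single bond. C4-C5 drops to a single bond as well. C4-C7 rises to a double bond.

What is open? How high does the path climb on the way to that ring? Where, along the stretch in which these bonds change, does the transition state lie? In how many stages do the bond changes run? And how does the ring end of the path stand in energy against the open chain?

Two conventions come in here. Barriers are counted from the minimum at the reactant end of the path; unless something else is named they are given in electronic energy, in the gas phase, at B3LYP-D3(BJ)/def2-SVP. Also, bond orders are Wiberg bond orders in the IAO basis.

Now we walk the path from the open chain toward the ring. Our eyes go to C2 and C5, the pair of atoms that has to end up bonded. 49% into the stretch of the path in which the bonds change, the electronic energy at B3LYP-D3(BJ)/def2-SVP in the gas phase stands at 42.1 kcal/mol above the minimum at the reactant end of the path; C2-C5 is 2.30 Å long (bond order 0.33).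

Where, then, is the top of the climb? The transition state lies at 57% of the stretch of the path in which the bonds change, and judged by how far the bond changes have come, the transition state is central. How high is that top? The climb comes out as a barrier in electronic energy above the minimum at the reactant end of the path at B3LYP-D3(BJ)/def2-SVP in the gas phase that comes to 42.7 kcal/mol. Beside it the calculation places a barrier in electronic energy above the minimum at the reactant end of the path at ωB97M-V/def2-TZVP//B3LYP-D3(BJ)/def2-SVP in the gas phase that comes to 44.6 kcal/mol.

At which place in the stretch does the new bond stand at the midway mark of its change? C2-C5 reaches half of its change at 61% of the stretch of the path in which the bonds change. And the stages of the bond changes? Along the path the bonds change in one stage.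

We go on past the top and look again at C2 and C5, toward the close of the stretch in which the bonds change. 99% into the stretch of the path in which the bonds change, the electronic energy at B3LYP-D3(BJ)/def2-SVP in the gas phase stands at 27.4 kcal/mol above the minimum at the reactant end of the path; C2-C5 is 1.72 Å long (bond order 0.84). At 99% of that stretch the path is not yet at its end: the energy there lies 10.8 kcal/mol above the minimum at the product end of the path. For the whole step the calculation gives a reaction energy in electronic energy between the minima at the two ends of the path at B3LYP-D3(BJ)/def2-SVP in the gas phase that comes to 16.6 kcal/mol.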